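Start from `CC1C[NH:1][C:4]1(C)[CH:8]=[C:6]=[O:2]`. N1 is a ring nitrogen that carries one hydrogen; it is bonded to a ring methylene and to C4. C4 belongs to the four-membered ring, bears a methyl group and holds the side chain through C8. C8 has one hydrogen and is doubly bonded to C6, and C6 is doubly bonded to O2, so the side chain is a ketene. The product `CC1C[NH:1][C:6](=[O:2])[CH:8]=[C:4]1C` has a six-membered ring with an amide in it.

Reading the two drawings against each other: N1-C6 forms, N1-C4 breaks, C6-C8 drops to a single bond and C4-C8 rises to a double bond. At the transition state the reacting atoms N1, C4, C8 and C6 make a ring of four atoms.

How high is the climb, and what does it come to in time? For the bookkeeping, barriers are counted from the minimum at the reactant end of the path; unless something else is named they are given in free energy (low modes after Grimme, 1 M), in the gas phase, at ωB97M-V/def2-TZVP//B3LYP-D3(BJ)/def2-SVP. The saddle point comes out with a barrier of 30.4 kcal/mol in free energy (low modes after Grimme, 1 M) above the minimum at the reactant end of the path at ωB97M-V/def2-TZVP//B3LYP-D3(BJ)/def2-SVP in the gas phase.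

Definitions for later. The rate constant here is what transition state theory gives for that barrier at one temperature, for the gas phase. The half-life is the time after which half of the starting molecules are left at that rate constant.

Computed this way, the ring expansion has an Eyring rate constant of 3.3 x 10^-10 s-1 at 298.15 K (25 °C), from the free energy (low modes after Grimme, 1 M) barrier carried to that temperature. That yields a half-life of 67.2 y at 298.15 K (25 °C), from the free energy (low modes after Grimme, 1 M) barrier carried to that temperature. Such a time outlasts a working life. At the other temperature the calculation gives an Eyring rate constant of 6.8 x 10^-5 s-1 at 393 K (120 °C), from the free energy (low modes after Grimme, 1 M) barrier carried to that temperature, which corresponds to a half-life of 2.8 h at 393 K (120 °C), from the free energy (low modes after Grimme, 1 M) barrier carried to that temperature. That is a matter of hours, inside a working day.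

Treat all four values with caution. None of these times is sharper than the barrier behind it, and a barrier at this level may be off by 3 to 5 kcal/mol, which at room temperature is a factor of about 160 to 4,600 in rate.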